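Two bonds have to be made in `CC(C)/[CH:5]=[S+:4]/[O-:2].C[C:9](C)=[CH:6]C=O>>CC(C)[C@@H:5]1[S:4][O:2][C:9](C)(C)[C@@H:6]1C=O`: C5-C6 and O2-C9. In the same step C5-S4 drops to a single bond, and C6-C9 drops to a single bond. As drawn, from left to right, this step is a 1,3-dipolar cycloaddition of a sulfine (a thiocarbonyl oxide) to an alkene.

Now the two reactants as drawn. In `CC(C)/[CH:5]=[S+:4]/[O-:2]`, C5 carries one hydrogen and an isopropyl group and is doubly bonded to S4. S4 bears the formal positive charge, and O2, joined to S4, bears the formal negative charge. In `C[C:9](C)=[CH:6]C=O`, C9 carries two methyl groups, C6 carries one hydrogen and the formyl group, and a double bond joins the two.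

The new bond C5-C6 links the sulfine carbon to the carbon with the formyl group. The new bond O2-C9 links the sulfine oxygen to the carbon with the two methyl groups. S4 takes on no new partner. The drawn product `CC(C)[C@@H:5]1[S:4][O:2][C:9](C)(C)[C@@H:6]1C=O` has a ring of five atoms, running C5, S4, O2, C9, C6 and back to C5. The isopropyl group on C5, the formyl group on C6 and the two methyl groups on C9 all stand outside that ring, and S4 and O2 carry no formal charge there.

Now the path: what follows is electronic energy at B3LYP-D3(BJ)/def2-SVP in the gas phase wherever nothing else is named, with each barrier counted from the complex of the two partners. Throughout, the bond orders are of Wiberg's kind, in the IAO basis. How far apart stand C5 and C6, and O2 and C9, near the start of the stretch in which the bonds change? 3% into the stretch of the path in which the bonds change, the electronic energy at B3LYP-D3(BJ)/def2-SVP in the gas phase stands at 5.8 kcal/mol above the complex of the two partners; C5-C6 is 2.78 Å long (bond order 0.04), O2-C9 is 2.53 Å long (0.07).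

Where on this stretch does the transition state for C5-C6 and O2-C9 lie? The transition state lies at 49% of the stretch of the path in which the bonds change. Judged by how far the bond changes have come, the transition state is early.

How high does that transition state stand? The climb to the saddle point of C5-C6 and O2-C9 comes out as a 14.5 kcal/mol barrier in electronic energy above the complex of the two partners at B3LYP-D3(BJ)/def2-SVP in the gas phase, and beside it stands a 21.4 kcal/mol barrier in electronic energy above the complex of the two partners at ωB97M-V/def2-TZVP//B3LYP-D3(BJ)/def2-SVP in the gas phase.

Does the change in C5-C6 and O2-C9 run in one stage or in more than one? The path runs in one stage.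

At what place on the stretch does each of C5-C6 and O2-C9 reach the middle of its change? C5-C6 is half changed at 61% of the stretch of the path in which the bonds change, and O2-C9 is half changed at 55% of that stretch.

What lengths and bond orders do C5-C6 and O2-C9 show near the close of the stretch? 96% into the stretch of the path in which the bonds change, the electronic energy at B3LYP-D3(BJ)/def2-SVP in the gas phase stands at 13.3 kcal/mol below the complex of the two partners; C5-C6 is 1.76 Å long (bond order 0.87), O2-C9 is 1.49 Å long (0.88).

At 96% of that stretch the path is not yet at its end: the energy there lies 10.6 kcal/mol above the minimum at the product end of the path. The calculation gives a reaction energy of -23.9 kcal/mol in electronic energy between the minima at the two ends of the path at B3LYP-D3(BJ)/def2-SVP in the gas phase.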